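I start where the forecaster started. It could see the structures and the bonds that change. It could see the level, the medium and what was asked. It could see no number of the calculation. So I write the step down: `C[C:3]1(C)[CH:9]=[CH:4][C:1](c2ccc(Br)cc2)=[CH:5][S:7]1>>C[C:3](C)=[CH:9]/[CH:4]=[C:1](/c1ccc(Br)cc1)[CH:5]=[S:7]`

The step drawn here, read from left to right, is a six-electron ring opening of a 2H-thiopyran, in which the bond from sulfur to the saturated ring carbon breaks, to an open-chain thiocarbonyl compound with a cis middle double bond.

I read the left side atom by atom. The ring has six atoms: S7, C3, C9, C4, C1 and C5. S7 is bonded to C3 and to C5. C3 is the saturated ring carbon and carries two methyl groups. C9 and C4 share a double bond. C1 and C5 share the other one. C1 carries the bromophenyl group.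

Now the right side. The ring is gone. C3 is double-bonded to C9 and keeps both methyl groups. C4 is double-bonded to C1. C5 is double-bonded to S7, and S7 stands at the end of the chain. So S7-C3 breaks. One bond breaks and none forms. As drawn, C9-C4 drops to a single bond, and so does C1-C5. C3-C9, C4-C1 and S7-C5 each rise to a double bond.

Three questions are open. How high is the barrier? How long is S7-C3 at the transition state? Where on the path does that state lie?

The forecaster reasoned that a tertiary carbon bonded to sulfur should weaken the bond. It reasoned that the two methyl groups on C3 should lower the barrier. The forecaster judged the height from the heating that thiopyran openings were thought to need. The forecaster pictured the bonds of sulfur to carbon as long and weak, so it expected the transition state at a long separation. It reasoned from the length of a normal carbon-sulfur single bond to a stretched one at the transition state. The forecaster expected the open form to lie somewhat uphill of the ring, and it thought that should shift the transition state toward the product. The forecaster argued that bond breaking and the reorganisation of the double bonds should go together, so it concluded that the transition state would be central.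

Now the calculation. I take the breaking bond to begin with. The optimised structures have S7-C3 measuring 1.86 Å at the reactant end of the path, then S7-C3 measuring 2.68 Å at the transition state.

The forecast of 2.35 Å for S7-C3 came out 0.33 Å too short.

Next, the form of the path. The path has a single stage.

I need the energies now. What follows is enthalpy at ωB97M-V/def2-TZVP on geometries from B3LYP-D3(BJ)/def2-SVP in the gas phase wherever nothing else is named, with each barrier counted from the reactant at its lowest located minimum.

How high is the climb? On the geometries optimised at B3LYP-D3(BJ)/def2-SVP, the saddle point's and those of the minima on both sides, the barrier in enthalpy above the reactant at its lowest located minimum in the gas phase comes to 22.4 kcal/mol at B3LYP-D3(BJ)/def2-SVP, 21.6 kcal/mol at B3LYP/6-31G(d), 29.3 kcal/mol at M06-2X/def2-TZVP, 28.3 kcal/mol at ωB97X-D/def2-SVP and 30.6 kcal/mol at ωB97M-V/def2-TZVP.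

The blind forecast of 27.0 kcal/mol for the barrier in enthalpy above the reactant at its lowest located minimum at ωB97M-V/def2-TZVP//B3LYP-D3(BJ)/def2-SVP in the gas phase came out 3.6 kcal/mol too low.

I turn to the two ends of the step. Between them stands a 19.3 kcal/mol reaction energy in enthalpy between the separate, relaxed molecules of the two sides at ωB97M-V/def2-TZVP//B3LYP-D3(BJ)/def2-SVP in the gas phase.

What does a continuum medium do to the barrier? Going from the gas phase to the SMD (solvation model based on density) continuum model of acetonitrile at B3LYP-D3(BJ)/def2-SVP, in electronic energy, moves the barrier, counted from the reactant at its lowest located minimum, by 0.5 kcal/mol, which counts as about the same. The other medium comes next: going from the gas phase to the SMD (solvation model based on density) continuum model of toluene at B3LYP-D3(BJ)/def2-SVP, in electronic energy, moves the barrier, counted from the reactant at its lowest located minimum, by 0.3 kcal/mol, which counts as about the same.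

That leaves the third question, the place of the transition state. The charges are IAO charges and the bond orders are of Wiberg's kind, in the IAO basis, at B3LYP-D3(BJ)/def2-SVP.

For the breaking bond I read S7-C3 with a bond order of 0.25 at the transition state. Around the ring I read S7-C5 with a bond order of 1.58, C3-C9 with a bond order of 1.47 and C4-C1 with a bond order of 1.39. Then come C9-C4 with a bond order of 1.37 and C1-C5 with a bond order of 1.31.

I check the two ends of the breaking bond as well. On sulfur the calculation has S7 with a charge of 0.18 e at the reactant end of the path, then S7 with a charge of -0.06 e at the transition state. On the saturated ring carbon it has C3 with a charge of -0.01 e at the reactant end of the path, then C3 with a charge of 0.13 e at the transition state.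

How far has the breaking bond gone? S7-C3 has covered 77% of the way to its product bond order.

The blind forecast that the transition state would be central does not hold: the saddle point is late.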